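`FC(F)[C:4]#[N+:5][S-:9].C[C:1](C)=[N:3]C(F)(F)F>>C[C:1]1(C)[S:9][N:5]=[C:4](C(F)F)[N:3]1C(F)(F)F`

`FC(F)[C:4]#[N+:5][S-:9].C[C:1](C)=[N:3]CC#N>>C[C:1]1(C)[S:9][N:5]=[C:4](C(F)F)[N:3]1CC#N`

Taken from left to right as drawn, the one reaction is a 1,3-dipolar cycloaddition of a nitrile sulfide to an imine and so is the other.

The trifluoromethyl member and the cyanomethyl member have the same nitrile sulfide on the left-hand side: C4 carries a difluoromethyl group and is bonded to N5, and N5 is bonded to S9, with a formal positive charge on N5 and a formal negative charge on S9. Its partner on that side is an imine in each member, with two methyl groups on C1 and a substituent on N3. The right-hand side of each reaction is one molecule, a five-membered ring that runs from C1 through S9, N5, C4 and N3 back to C1. This ring holds two bonds absent from the left-hand side, C4-N3 and S9-C1, and these two bonds form. C4-N5, triple on the left, is double on the right; N3-C1 drops to a single bond; the formal charges are gone. The one group that is changed is the substituent on N3: a trifluoromethyl group in the trifluoromethyl member, a cyanomethyl group in the cyanomethyl member. It is bonded directly to N3 on both sides, an atom whose bonds change: on the left N3 is the imine nitrogen, on the right a ring atom bonded to C1 and C4. In the cyanomethyl group a methylene carbon stands on N3 and the cyano group on that methylene carbon.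

The four reaction energies are electronic energies, computed at B3LYP-D3(BJ)/def2-SVP; for both members the reaction energy is taken between the separate, relaxed molecules of the two sides, right-hand side less left-hand side; in the solvent model no structure is relaxed again: reactants and products stand as optimised in the gas phase; which member has the lower, that is the more negative, reaction energy is said only for differences above 1.0 kcal/mol. In the gas phase the reaction energy of the trifluoromethyl member is -43.0 kcal/mol and that of the cyanomethyl member -49.7 kcal/mol: a difference of 6.7 kcal/mol, and the cyanomethyl member lies lower. The trifluoromethyl member has a reaction energy of -40.9 kcal/mol in a conductor-like polarizable continuum model of toluene, the cyanomethyl member one of -48.7 kcal/mol, so that the cyanomethyl member lies 7.8 kcal/mol lower. The difference, the cyanomethyl member's reaction energy less the trifluoromethyl member's, is itself a reaction energy: that of a formal exchange, the cyanomethyl member's reaction run forwards and the trifluoromethyl member's run backwards. The step from the gas phase to the conductor-like model of toluene changes the reaction energy of the trifluoromethyl member by +2.1 kcal/mol and that of the cyanomethyl member by +1.0 kcal/mol; the difference reads -6.7 kcal/mol in the gas phase and -7.8 kcal/mol in the conductor-like model of toluene and so changes by 1.1 kcal/mol. In this class, where 67 pairs of 56 reactions are counted, signs aside, the median is 1.3 kcal/mol for a reaction energy's shift and 0.9 kcal/mol for a difference's change, and 1.2 kcal/mol bounds the change in eight pairs out of ten; a lower member can be named in the gas phase in 51 pairs: in the conductor-like model of toluene the same member is lower in 50, the other in none, and the call is too close in 1; this pair is part of that count. If a further pair from the class is to be judged, the difference in the gas phase is kept as the estimate in the conductor-like model of toluene, with 1.2 kcal/mol either way covering eight cases out of ten; the lower member stays the lower in 50 of 51 pairs that can be ranked; one reaction energy alone shifts by 1.3 kcal/mol in the median, more than the 0.9 kcal/mol of a difference but short of double; the counts compare one setting with the other and give no verdict on the continuum model. Carried over unchanged, this pair's difference would be off by 1.1 kcal/mol, within the 1.2 kcal/mol allowed; in the gas phase as in the conductor-like model of toluene, the lower reaction energy belongs to the cyanomethyl member.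

How often such an estimate holds was counted on some computed cases of the class; for further cases it may hold less often.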